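`C[N+:2]([B-:7](F)(F)[CH2:9][C:1](c1ccco1)=[CH2:3])=[CH2:8]`

Look at the ring of six reacting atoms at the saddle point of this step, a boat of C3, C1, C9, B7, N2 and C8, and read it from the reaction as drawn: `C[N+:2]([B-:7](F)(F)[CH2:9][C:1](c1ccco1)=[CH2:3])=[CH2:8]>>C[N:2]([B:7](F)F)[CH2:8][CH2:3][C:1](c1ccco1)=[CH2:9]`. The step drawn here, read from left to right, is a transfer of the allyl group from boron to the imine carbon within the adduct of an allylborane with an imine, over a ring of six, giving an aminoborane. What is the starting molecule? It is one neutral species with two formal charges, plus on N2 and minus on B7. B7 bears two fluorines, N2 and the methylene C9. N2 carries a methyl group and a double bond to the methylene C8, the imine carbon. C9 is joined to C1, and C1 bears a furan ring and a double bond to the terminal methylene C3. Which bonds change? C3-C8 forms, joining the two methylene ends, and C9-B7 breaks. C1-C9 rises to a double bond, C3-C1 drops to a single bond, and N2-C8 drops to a single bond. What do you have in the product? You have a neutral aminoborane with no formal charges, in which the new C3-C8 bond makes a chain from N2 to C1, and C9 is now a terminal methylene on C1. B7 now bears two fluorines and N2, and N2 bears B7, the methyl group and C8. The two barriers are taken from the reactant at its lowest located minimum; one level serves throughout, B3LYP-D3(BJ)/def2-SVP, for geometries and harmonic frequencies too; free energies are for an ideal gas at 1 atm, 298.15 K; in this class one molecule passes through the saddle point. A free energy of activation holds more than the electronic barrier: the changes in zero-point energy and thermal enthalpy, and the entropy change times minus the temperature. This step shows 10.6 kcal/mol as electronic barrier and 11.2 kcal/mol in free energy, hence a correction of +0.6 kcal/mol. The entropy term alone comes to +1.2 kcal/mol: a single molecule keeps its translation and nearly all its rotation on the way to the saddle point. Four in five of 192 counted steps of the class show a correction from +1.0 kcal/mol to +2.4 kcal/mol, median +1.6 kcal/mol; this step's correction lies under that range. An estimate for a further step of the class: its electronic barrier and 1.6 kcal/mol on top, give or take 0.8 kcal/mol; at least four counted steps in five bear that out. The rule's answer for this step is 12.2 kcal/mol, the calculated barrier 11.2 kcal/mol; they part by 1.0 kcal/mol: outside the margin.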